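Start with the frontier orbital energies of the two molecules in this step: `C=C[C:3]#[N+:2][O-:6].C[N:7]=[CH2:8]>>C=C[C:3]1=[N:2][O:6][CH2:8][N:7]1C`. Partner A is `C=C[C:3]#[N+:2][O-:6]`, which bears N2, C3 and O6, and partner B is `[CH2:8]=[N:7]C`, which bears N7 and C8. As drawn, from left to right, this step is a 1,3-dipolar cycloaddition of a nitrile oxide to an imine. Unless the sentence names something else, read every energy as free energy (low modes after Grimme, 1 M) at ωB97M-V/def2-TZVP on geometries from B3LYP-D3(BJ)/def2-SVP in the gas phase and every barrier as measured from the complex of the two partners. Partner A has the HOMO of partner A at -6.8 eV at B3LYP-D3(BJ)/def2-SVP and the LUMO of partner A at -1.6 eV at B3LYP-D3(BJ)/def2-SVP. Partner B has the HOMO of partner B at -6.9 eV at B3LYP-D3(BJ)/def2-SVP and the LUMO of partner B at -0.3 eV at B3LYP-D3(BJ)/def2-SVP. Which filled orbital faces the closer empty one? The gap from the HOMO of partner A to the LUMO of partner B at B3LYP-D3(BJ)/def2-SVP, 6.5 eV, is larger than the gap from the HOMO of partner B to the LUMO of partner A at B3LYP-D3(BJ)/def2-SVP, 5.3 eV.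

Now the drawing. Two bonds form, C3-N7 and O6-C8, and C3, N2, O6, C8 and N7 end up in a five-membered ring. C3-N2 drops from a triple to a double bond, and N7-C8 drops to a single bond. The vinyl group stays on C3, the methyl group stays on N7, and C8 is a methylene end. The formal charges on N2 and O6 are gone in the product. Open questions: in what sequence do the new bonds change, is there a stop on the way, and which way does charge move?

Charges are IAO charges and bond orders are Wiberg bond orders in the IAO basis, at B3LYP-D3(BJ)/def2-SVP. The optimised saddle point has C3-N7 at 2.04 Å and O6-C8 at 2.45 Å at the transition state. In the product ring, the same pair reaches C3-N7 at 1.41 Å at the product end of the path and O6-C8 at 1.43 Å. For the new bonds, the bond order of O6-C8 at the transition state, 0.17, is smaller than that of C3-N7, 0.32. C3-N7 stands at 30% of its change in bond order at the transition state, and O6-C8 stands at 18% of its change in bond order. The bonds already present in the partners stand at a C3-N2 bond order of 2.03, an N7-C8 bond order of 1.76 and an N2-O6 bond order of 1.38. Where does this point lie on the path? The transition state is early, and on average the two forming bonds stand at 24% of their change in bond order at the transition state. As for the sequence, along the path C3-N7 changes before O6-C8, and the path runs in two stages through a single transition state, with no minimum between them.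

Charge next: partner A has taken up 0.08 e of charge at the transition state, and partner B has given up 0.08 e of charge at the transition state.

What does it cost to bend each partner into shape? The computed price for the nitrile oxide is 18.2 kcal/mol of electronic energy to distort partner A into its transition-state shape at B3LYP-D3(BJ)/def2-SVP in the gas phase. For the imine, the price is 1.5 kcal/mol of electronic energy to distort partner B into its transition-state shape at B3LYP-D3(BJ)/def2-SVP in the gas phase. Next comes an electronic interaction energy of -14.1 kcal/mol between the two distorted partners at the transition state at B3LYP-D3(BJ)/def2-SVP in the gas phase.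

How high is the step? The calculation gives a barrier of 17.1 kcal/mol above the complex of the two partners, in free energy (low modes after Grimme, 1 M) at ωB97M-V/def2-TZVP//B3LYP-D3(BJ)/def2-SVP in the gas phase. Where does it end? The ring closes with a reaction energy of -33.1 kcal/mol between the minima at the two ends of the path, in free energy (low modes after Grimme, 1 M) at ωB97M-V/def2-TZVP//B3LYP-D3(BJ)/def2-SVP in the gas phase.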